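`C1CCC([C@@H:6]([CH:7]=[CH2:4])[S:9][C:8]#[N:3])C1>>C1CCC(/[CH:6]=[CH:7]/[CH2:4][N:3]=[C:8]=[S:9])C1`

`N#Cc1ccc([C@@H:6]([CH:7]=[CH2:4])[S:9][C:8]#[N:3])cc1>>N#Cc1ccc(/[CH:6]=[CH:7]/[CH2:4][N:3]=[C:8]=[S:9])cc1`

The two reactions drawn here belong to one class: read from left to right, each is a [3,3]-sigmatropic rearrangement of an allylic cyanate or thiocyanate to an isocyanate or isothiocyanate.

The working part is the same in both reactions. Each starting material is an allylic thiocyanate: C6 carries one hydrogen and the sulfur S9, S9 is bonded to C8, C8 is triple-bonded to N3, and C6 also carries the vinyl unit C7 and C4. In both the cyclopentyl member and the 4-cyanophenyl member, N3-C4 forms and S9-C6 breaks. In the same step, C7-C4 drops to a single bond, C6-C7 rises to a double bond and C8-S9 rises to a double bond; N3-C8, triple on the left, is double on the right. The six atoms C6, C7, C4, N3, C8 and S9 form the ring of the transition state.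

The one change between the two sits on C6, the carbon that loses its sulfur. The cyclopentyl member has a saturated ring of five carbons there, joined through one ring carbon. The 4-cyanophenyl member has a benzene ring there, with a cyano group on the ring carbon opposite the point of attachment. Each product is an isothiocyanate, with N3 on the methylene C4, a trans double bond between C6 and C7, and the group still on C6.

The numbers compared are barriers at B3LYP-D3(BJ)/def2-SVP in the gas phase; both members' barriers are counted from the reactant at its lowest located minimum; a gap is called only where it is larger than 1.0 kcal/mol; the geometries come from B3LYP-D3(BJ)/def2-SVP for both kinds of energy, the harmonic frequencies from the same level; a zero-point-corrected energy holds the electronic energy and the zero-point energy of the harmonic vibrations. In electronic energy the barrier is 16.3 kcal/mol for the cyclopentyl member and 12.2 kcal/mol for the 4-cyanophenyl member; the gap is 4.1 kcal/mol, and the lower barrier is the 4-cyanophenyl member's. In the zero-point-corrected energy one finds a barrier of 16.0 kcal/mol for the cyclopentyl member and of 11.8 kcal/mol for the 4-cyanophenyl member; the gap is 4.2 kcal/mol, and the lower barrier is the 4-cyanophenyl member's. From electronic energy to the zero-point-corrected energy the cyclopentyl member's barrier moves by -0.3 kcal/mol and the 4-cyanophenyl member's by -0.4 kcal/mol; the 4-cyanophenyl member's barrier less the cyclopentyl member's makes a gap of -4.1 kcal/mol before the change and of -4.2 kcal/mol after, a move of 0.1 kcal/mol. Taking the counted pairs of the class together, 206 pairs of 148 reactions, barriers move by 1.1 kcal/mol in the median, gaps by 0.2 kcal/mol, each taken without its sign; in eight of ten pairs the gap moves by 0.3 kcal/mol at most; of the 141 pairs whose gap is called in electronic energy, the order is kept in the zero-point-corrected energy by 138, turned round by none and too close to call for 3; this pair is among those counted. For a further pair of this class, carry the gap over from electronic energy to the zero-point-corrected energy unchanged and allow 0.3 kcal/mol, which covers eight cases of ten; against a gap's 0.2 kcal/mol, a barrier's own median move is 1.1 kcal/mol: twice as much or more; none of these numbers says how accurate the harmonic treatment is. This pair's gap moves by 0.1 kcal/mol, within the 0.3 kcal/mol that eight of ten keep; and the order stands: the lower barrier is the 4-cyanophenyl member's in electronic energy and in the zero-point-corrected energy.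

How often such an estimate holds was counted on some computed cases of the class; for further cases it may hold less often.

The electronic barriers are better taken from ωB97M-V/def2-TZVP, which on the same geometries gives 24.8 kcal/mol for the cyclopentyl member and 22.3 kcal/mol for the 4-cyanophenyl member.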